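`C[N:5]=[N+:3]=[N-:8].C[C:7]#[C:6]c1ccco1`

Let us start with the ring of five reacting atoms at the saddle point, N5, N3, N8, C7 and C6, and write the reaction under it: `C[N:5]=[N+:3]=[N-:8].C[C:7]#[C:6]c1ccco1>>C[n:5]1[n:3][n:8][c:7](C)[c:6]1-c1ccco1`. The step drawn here, read from left to right, is a 1,3-dipolar cycloaddition of an azide to an alkyne.

Now we read the structures. The azide chain runs N5, N3, N8, with the methyl group on N5, the formal positive charge on N3 and the formal negative charge on N8. The alkyne has a methyl group on C7 and a furan ring on C6. On the right-hand side N5 is joined to C6 and N8 to C7, so two bonds form, N5-C6 and N8-C7, and a five-membered ring of three nitrogens and two carbons closes.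

The saddle point and the minima on both sides are optimised at B3LYP-D3(BJ)/def2-SVP, and every other level here is a single point on those geometries. Three questions now stand on the board. How high is the barrier at the geometry's own level? What do the other levels give for this one saddle point? And how far does each of them lie from the geometry's own number?

Energies are given in electronic energy at B3LYP-D3(BJ)/def2-SVP in the gas phase and a barrier is counted from the separated molecules, unless something else is named. The calculation starts us off with a barrier of 14.6 kcal/mol in electronic energy above the separated molecules at B3LYP-D3(BJ)/def2-SVP in the gas phase. The single point that we take up next gives a barrier of 20.4 kcal/mol in electronic energy above the separated molecules at B3LYP/6-31G(d)//B3LYP-D3(BJ)/def2-SVP in the gas phase. On the same structures, the calculation then brings a barrier of 18.3 kcal/mol in electronic energy above the separated molecules at PBE0-D3(BJ)/def2-TZVP//B3LYP-D3(BJ)/def2-SVP in the gas phase. The last single point on this saddle point yields a barrier of 23.3 kcal/mol in electronic energy above the separated molecules at ωB97X-D/def2-TZVP//B3LYP-D3(BJ)/def2-SVP in the gas phase.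

Now we leave the saddle point and look at the two ends of the step. What lies between the separated reactants and the product? For the geometry's own level we write a reaction energy of -74.5 kcal/mol in electronic energy between the separate, relaxed molecules of the two sides at B3LYP-D3(BJ)/def2-SVP in the gas phase. The three single points come next, in the same order. We begin that row with a reaction energy of -67.9 kcal/mol in electronic energy between the separate, relaxed molecules of the two sides at B3LYP/6-31G(d)//B3LYP-D3(BJ)/def2-SVP in the gas phase. Then stands a reaction energy of -76.8 kcal/mol in electronic energy between the separate, relaxed molecules of the two sides at PBE0-D3(BJ)/def2-TZVP//B3LYP-D3(BJ)/def2-SVP in the gas phase. The row closes on a reaction energy of -73.1 kcal/mol in electronic energy between the separate, relaxed molecules of the two sides at ωB97X-D/def2-TZVP//B3LYP-D3(BJ)/def2-SVP in the gas phase.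

Back to the barrier, and to our third question. We set each single point against the geometry's own number, in the order we have used all along. In electronic energy in the gas phase, the change from B3LYP-D3(BJ)/def2-SVP to B3LYP/6-31G(d)//B3LYP-D3(BJ)/def2-SVP raises the barrier, counted from the separated molecules, by 5.8 kcal/mol. Taking the next single point, in electronic energy in the gas phase, the change from B3LYP-D3(BJ)/def2-SVP to PBE0-D3(BJ)/def2-TZVP//B3LYP-D3(BJ)/def2-SVP raises the barrier, counted from the separated molecules, by 3.7 kcal/mol. And for the last one, in electronic energy in the gas phase, the change from B3LYP-D3(BJ)/def2-SVP to ωB97X-D/def2-TZVP//B3LYP-D3(BJ)/def2-SVP raises the barrier, counted from the separated molecules, by 8.7 kcal/mol.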